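`[F:6][C:2][F:7].C[C:3]#[CH:9]`

Two fluorines, F6 and F7, sit on C2, a methyl group sits on C3, and C3 has C9 as its neighbour, with one hydrogen on that end carbon: this is what you see in `[F:6][C:2][F:7].C[C:3]#[CH:9]>>C[C:3]1=[CH:9][C@:2]1([F:6])[F:7]`.

What kind of atom is C2? As drawn it has two neighbours, both of them fluorine, so it is a carbene carbon, and the whole partner is `F[C]F`. And what is the other partner? It is the alkyne `[CH:9]#[C:3]C`, and its triple bond runs between C3 and C9.

Now compare the two ends of the arrow. How many molecules go in, and how many come out? Two go in and one comes out, the product `CC1=CC1(F)F`, and it holds every atom of both partners. Nothing leaves.

Which bonds must form? C2 has to reach both alkyne carbons, so C2-C9 forms and C2-C3 forms in the same step. That makes two new bonds, and both end at C2. A three-membered ring closes, and the product is a cyclopropene.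

What becomes of the triple bond? C9-C3 is drawn as a double bond in the ring. Each group stays where it stood: the methyl group on C3, the hydrogen on C9, and F6 and F7 on C2. You can now count four neighbours at C2. The two ring carbons facing C2 differ as drawn, as C3 bears the methyl group and C9 the hydrogen.

Energies are electronic, at B3LYP-D3(BJ)/def2-SVP; the barrier is counted from the complex of the two partners; each number in a solvent rests on single points at the gas-phase geometries and is set against the gas phase; 0.5 kcal/mol or less counts as about the same.

In the calculation this step has a barrier of 9.9 kcal/mol in the gas phase.

In acetonitrile the conductor-like model raises the barrier by 0.3 kcal/mol and SMD lowers it by 0.6 kcal/mol: the first counts as about the same as in the gas phase.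

In toluene the conductor-like model raises the barrier by 0.2 kcal/mol and SMD lowers it by 0.8 kcal/mol: the first counts as about the same as in the gas phase.

Between the two solvents in the conductor-like model the barrier differs by 0.1 kcal/mol, which counts as about the same.

By charge is meant the IAO charge.

The labelled atoms are the carbene carbon C2 with its fluorines F6 and F7 and the alkyne carbons C3 and C9: C2-C9 and C2-C3 form, and C9-C3 is drawn triple in the partner and double in the product.

The labelled atoms bear about as much charge, whatever its sign, at the transition state as at the reactant end of the path.

Of every 100 steps computed alike whose labelled atoms bear about as much charge, signs aside, at the transition state, acetonitrile in the conductor-like model lowers the barrier in 51, leaves it about the same in 33 and raises it in 16: this step is one of the 33 with about the same barrier; in SMD acetonitrile lowers this step's barrier.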